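`N#CC[N:3]=[N+:4]=[N-:9].CC(C)(C)[CH:6]=[CH2:1]>>CC(C)(C)[C@H:6]1[N:3](CC#N)[N:4]=[N:9][CH2:1]1`

`N#CC[N:3]=[N+:4]=[N-:9].COC(OC)[CH:6]=[CH2:1]>>COC(OC)[C@H:6]1[N:3](CC#N)[N:4]=[N:9][CH2:1]1`

One class holds both reactions shown: taken from left to right as drawn, either one is a 1,3-dipolar cycloaddition of an azide to an alkene.

A single group separates the two reactions: the tert-butyl member carries a tert-butyl group at the position where the dimethoxymethyl member carries a dimethoxymethyl group. Each left-hand side holds two separate molecules. One is the azide `N#CC[N:3]=[N+:4]=[N-:9]`, common to both members, with its chain of nitrogen atoms N3, N4 and N9. The other is an alkene, `[CH2:1]=[CH:6]C(C)(C)C` in the tert-butyl member and `[CH2:1]=[CH:6]C(OC)OC` in the dimethoxymethyl member, whose double bond joins C6 to the methylene end C1. Each right-hand side holds one molecule, `CC(C)(C)[C@@H:6]1[CH2:1][N:9]=[N:4][N:3]1CC#N` in the tert-butyl member and `COC(OC)[C@@H:6]1[CH2:1][N:9]=[N:4][N:3]1CC#N` in the dimethoxymethyl member, and this molecule contains a ring of five atoms: N3, N4, N9, C1 and C6. In both reactions the right-hand side has two new bonds, N3-C6 and N9-C1. No connection between two atoms of the left-hand side is gone, but C6-C1 drops to a single bond and N3-N4 drops to a single bond. The changed group is attached directly to C6, an atom whose bonds change, on both sides: on the left-hand side C6 is an alkene carbon, and on the right-hand side it is a ring carbon bonded to N3 and C1.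

Reactants and products keep the structures optimised at B3LYP-D3(BJ)/def2-SVP, at whichever level their energy is computed; both reaction energies are defined alike: the difference between the separate, relaxed molecules of the two sides, with the left-hand side subtracted; two reaction energies within 1.0 kcal/mol of each other are too close to call; otherwise the more negative one is named as the lower; gas phase and electronic energy are common to the four reaction energies. The tert-butyl member has a reaction energy of -32.1 kcal/mol at B3LYP-D3(BJ)/def2-SVP, the dimethoxymethyl member one of -37.0 kcal/mol, so that the dimethoxymethyl member lies 4.9 kcal/mol lower. The reaction energies at ωB97M-V/def2-TZVP are -34.6 kcal/mol (the tert-butyl member) and -37.5 kcal/mol (the dimethoxymethyl member): the dimethoxymethyl member is lower in reaction energy by 2.9 kcal/mol. On paper, the dimethoxymethyl member's reaction forwards and the tert-butyl member's backwards add up to an exchange, whose energy is the dimethoxymethyl member's reaction energy less the tert-butyl member's. Putting ωB97M-V/def2-TZVP in place of B3LYP-D3(BJ)/def2-SVP shifts the tert-butyl member's reaction energy by -2.5 kcal/mol and the dimethoxymethyl member's by -0.5 kcal/mol: the difference goes from -4.9 kcal/mol to -2.9 kcal/mol, a change of 2.0 kcal/mol. For this class the count runs over 490 pairs, which draw on 505 reactions: this change of level shifts a reaction energy by 2.9 kcal/mol and the difference within a pair by 0.4 kcal/mol, median sizes; in eight pairs out of ten the difference changes by at most 0.9 kcal/mol; ranking is possible at B3LYP-D3(BJ)/def2-SVP for 350 pairs: at ωB97M-V/def2-TZVP the ranking comes out the same in 297, opposite in 3, too close to call in 50; that count includes this pair. In the case of one more pair from this class, the difference at ωB97M-V/def2-TZVP can be put equal to the one at B3LYP-D3(BJ)/def2-SVP, a rule that is off by 0.9 kcal/mol or less eight times out of ten; in 297 of the 350 ranked pairs the lower member stays the same; one reaction energy alone shifts by 2.9 kcal/mol in the median, at least double the 0.4 kcal/mol of a difference; the 0.9 kcal/mol reflects how the differences scatter, not how accurate either level is. Held against that rule, this pair's difference changes by 2.0 kcal/mol, outside the rule's 0.9 kcal/mol; the ranking is the same both times: the dimethoxymethyl member lies lower at B3LYP-D3(BJ)/def2-SVP and at ωB97M-V/def2-TZVP.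

How often such an estimate holds was counted on some computed cases of the class; for further cases it may hold less often.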